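`O=C1CC[N+:7](=[CH2:1])[N-:3]1.C/[N:9]=[CH:8]/CCC#N`

You have two bonds to make, C1-C8 and N3-N9, in this reaction: `O=C1CC[N+:7](=[CH2:1])[N-:3]1.C/[N:9]=[CH:8]/CCC#N>>C[N:9]1[N:3]2C(=O)CC[N:7]2[CH2:1][C@H:8]1CCC#N`. What gives way in return? C1-N7 drops to a single bond, and C8-N9 drops to a single bond.

Where do these atoms sit? In `O=C1CC[N+:7](=[CH2:1])[N-:3]1`, C1 is a methylene end on N7, and N7 and N3 stand side by side in a five-membered ring, N7 with the formal positive charge and N3 with the formal negative one. In `C/[N:9]=[CH:8]/CCC#N`, N9 bears a methyl group, and C8 bears a chain ending in the cyano group. In the product, `C[N:9]1[C@H:8](CCC#N)[CH2:1][N:7]2CCC(=O)[N:3]21`, a new five-membered ring holds C1, C8, N9, N3 and N7, and it shares N3 and N7 with the old ring.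

The step drawn here, read from left to right, is a 1,3-dipolar cycloaddition of an azomethine imine to an imine.

This way round is one of two ways in which these two partners could add; calculation alone does not settle which way such partners take in an experiment.

The saddle point between these structures is endo, and it was located at B3LYP-D3(BJ)/def2-SVP, as were the minima on both sides. Every other level you meet today is a single point on those geometries. So how high is the barrier, and how far does its number differ from level to level?

What follows is electronic energy at B3LYP-D3(BJ)/def2-SVP in the gas phase, with each barrier counted from the separated molecules, wherever nothing else is named. You start from a barrier of 17.5 kcal/mol above the separated molecules, in electronic energy at B3LYP-D3(BJ)/def2-SVP in the gas phase. The step as a whole comes with a -14.1 kcal/mol reaction energy between the separate, relaxed molecules of the two sides, in electronic energy at B3LYP-D3(BJ)/def2-SVP in the gas phase.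

Now change only the basis set, to B3LYP-D3(BJ)/def2-TZVP. What is the barrier now? Here you find a barrier of 23.3 kcal/mol above the separated molecules, in electronic energy at B3LYP-D3(BJ)/def2-TZVP//B3LYP-D3(BJ)/def2-SVP in the gas phase. For the whole step you have a -5.0 kcal/mol reaction energy between the separate, relaxed molecules of the two sides, in electronic energy at B3LYP-D3(BJ)/def2-TZVP//B3LYP-D3(BJ)/def2-SVP in the gas phase. Put the two barriers side by side: going from B3LYP-D3(BJ)/def2-SVP to B3LYP-D3(BJ)/def2-TZVP//B3LYP-D3(BJ)/def2-SVP, in electronic energy in the gas phase, raises the barrier, counted from the separated molecules, by 5.8 kcal/mol.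

Next, keep that basis set and take another functional, which gives ωB97M-V/def2-TZVP. The saddle point now stands at a barrier of 24.3 kcal/mol above the separated molecules, in electronic energy at ωB97M-V/def2-TZVP//B3LYP-D3(BJ)/def2-SVP in the gas phase. The two sides of the reaction are separated by a -15.7 kcal/mol reaction energy between the separate, relaxed molecules of the two sides, in electronic energy at ωB97M-V/def2-TZVP//B3LYP-D3(BJ)/def2-SVP in the gas phase. Measured against your starting level, going from B3LYP-D3(BJ)/def2-SVP to ωB97M-V/def2-TZVP//B3LYP-D3(BJ)/def2-SVP, in electronic energy in the gas phase, raises the barrier, counted from the separated molecules, by 6.8 kcal/mol.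

And what do you get when functional and basis set are both different? The calculation arrives at a barrier of 21.9 kcal/mol above the separated molecules, in electronic energy at ωB97X-D/6-311+G(d,p)//B3LYP-D3(BJ)/def2-SVP in the gas phase. The whole step carries a -17.1 kcal/mol reaction energy between the separate, relaxed molecules of the two sides, in electronic energy at ωB97X-D/6-311+G(d,p)//B3LYP-D3(BJ)/def2-SVP in the gas phase. Against your starting level once again, going from B3LYP-D3(BJ)/def2-SVP to ωB97X-D/6-311+G(d,p)//B3LYP-D3(BJ)/def2-SVP, in electronic energy in the gas phase, raises the barrier, counted from the separated molecules, by 4.4 kcal/mol.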